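`C[C:9]1=[C:3](F)[CH2:5][N:7]=[N:8][CH2:6]1>>C[C:9]([C:3](F)=[CH2:5])=[CH2:6].[N:7]#[N:8]`

`C[Si](C)(C)C[C:3]1=[C:9](C)[CH2:6][N:8]=[N:7][CH2:5]1>>C[Si](C)(C)C[C:3]([C:9](C)=[CH2:6])=[CH2:5].[N:7]#[N:8]`

One class holds both reactions shown: taken from left to right as drawn, either one is a retro-Diels-Alder loss of dinitrogen from a 3,6-dihydropyridazine to a diene.

The fluoro member and the (trimethylsilyl)methyl member share one frame on the left-hand side: a six-membered ring of C3, C5, N7, N8, C6 and C9, with a methyl group on C9. The right-hand side of each holds two molecules: an open-chain diene whose backbone runs C5, C3, C9, C6, and dinitrogen, made up of N7 and N8. Reading across the arrow, the ring loses both of its carbon-nitrogen bonds: C5-N7 breaks and C6-N8 breaks. N8-N7 rises to a triple bond. C5-C3 rises to a double bond, as does C9-C6, and C3-C9 drops to a single bond. One group differs between the two members, and it stands on C3, an atom whose bonds change. In the fluoro member, C3 carries a fluorine atom directly. In the (trimethylsilyl)methyl member, C3 carries a methylene carbon, and that carbon is bonded to a silicon bearing three methyl groups; the silicon stands one atom further out. On the right-hand side each group is still on C3, now an inner carbon of the diene, bonded to C5 and C9.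

Both reaction energies are defined alike: the difference between the separate, relaxed molecules of the two sides, with the left-hand side subtracted; in the solvent model no structure is relaxed again: reactants and products stand as optimised in the gas phase; the four reaction energies are electronic energies, computed at B3LYP-D3(BJ)/def2-SVP; lower means further towards the negative; at 1.0 kcal/mol or less apart, two reaction energies are too close to call.

Taken in the gas phase, the reaction energy is -33.4 kcal/mol in the fluoro member's case and -27.6 kcal/mol in the (trimethylsilyl)methyl member's: a difference of 5.8 kcal/mol, and the fluoro member lies lower.

The reaction energies in a conductor-like polarizable continuum model of acetonitrile are -30.0 kcal/mol (the fluoro member) and -23.9 kcal/mol (the (trimethylsilyl)methyl member); the two differ by 6.1 kcal/mol, with the fluoro member the lower.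

The (trimethylsilyl)methyl member's reaction energy less the fluoro member's equals the energy of an exchange on paper, in which the (trimethylsilyl)methyl member's reaction runs forwards and the fluoro member's backwards.

On going from the gas phase to the conductor-like model of acetonitrile the reaction energy of the fluoro member shifts by +3.4 kcal/mol, the one of the (trimethylsilyl)methyl member by +3.7 kcal/mol; the difference between the two changes by 0.3 kcal/mol, from +5.8 kcal/mol to +6.1 kcal/mol.

For this class the count runs over 315 pairs, which draw on 253 reactions: the median shift of a reaction energy is 3.2 kcal/mol in size, the median change of a difference 0.4 kcal/mol; eight in ten differences change by 0.8 kcal/mol or less; of 240 pairs with a lower member in the gas phase, that member is still the lower in the conductor-like model of acetonitrile in 221, the other one in 1, and the call is too close in 18; this pair is part of that count.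

If the pair is a new one of this class, carry the difference in the gas phase over unchanged; eight times out of ten the difference in the conductor-like model of acetonitrile lies within 0.8 kcal/mol of that; in 221 of the 240 ranked pairs the lower member stays the same; one reaction energy alone shifts by 3.2 kcal/mol in the median, at least double the 0.4 kcal/mol of a difference; the 0.8 kcal/mol reflects how the differences scatter, not how accurate the continuum model is.

For this pair the rule is off by 0.3 kcal/mol, a miss within the 0.8 kcal/mol that covers eight pairs in ten; and the fluoro member keeps the lower reaction energy from the gas phase to the conductor-like model of acetonitrile.

How often such an estimate holds was counted on some computed cases of the class; for further cases it may hold less often.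

On the same geometries the more reliable ωB97M-V/def2-TZVP gives gas-phase reaction energies of -38.9 kcal/mol for the fluoro member and -33.6 kcal/mol for the (trimethylsilyl)methyl member.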